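We begin at the reactant end of the path, with both molecules intact, and we write the whole step on the board: `Clc1cccc([N:5]=[N+:9]=[N-:7])c1.O=[N+]([O-])[C:4]1=[CH:6]CCC1>>O=[N+]([O-])[C@@:4]12CCC[C@@H:6]1[N:7]=[N:9][N:5]2c1cccc(Cl)c1`. The step drawn here, read from left to right, is a 1,3-dipolar cycloaddition of an azide to an alkene.

Let us read the left side atom by atom. In the azide, N5 carries the chlorophenyl ring, N9 stands in the middle of the three nitrogens, and N7 stands at the end of the chain. Its partner is a cyclopentene ring with a nitro group on C4; C6 is the neighbouring ring carbon, it carries one hydrogen, and C4-C6 is the double bond of the ring.

Now the right side. N5 is bonded to C4 and N7 to C6, so N5-C4 and N7-C6 are the two bonds that form. The three nitrogens and the two carbons now make a five-membered ring, and that ring shares C4-C6 with the carbon ring we started from. C4-C6 drops to a single bond, and N5-N9 drops to a single bond as well. The nitro group stays on C4, and the chlorophenyl ring stays on N5. The product is drawn with defined stereocentres at C4 and C6.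

We fix what the numbers mean. What follows is electronic energy at B3LYP-D3(BJ)/def2-SVP in the gas phase, with each barrier counted from the complex of the two partners, wherever nothing else is named. Bond orders are Wiberg bond orders in the IAO basis and charges are IAO charges.

We now walk from the reactant end toward the product end with our eyes on N5-C4 and N7-C6. Where does the transition state lie? The transition state lies at 42% of the stretch of the path in which the bonds change. What do N5-C4 and N7-C6 look like at that place? In the calculation, at 42% of the stretch of the path in which the bonds change, the electronic energy at B3LYP-D3(BJ)/def2-SVP in the gas phase is 19.7 kcal/mol above the complex of the two partners, with N5-C4 at 2.19 Å (bond order 0.28), N7-C6 at 2.03 Å (0.42).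

How high is this pass, counted as a barrier? The climb comes out as a 19.7 kcal/mol barrier in electronic energy above the complex of the two partners at B3LYP-D3(BJ)/def2-SVP in the gas phase. Beside it stands a 23.6 kcal/mol barrier in electronic energy above the complex of the two partners at ωB97M-V/def2-TZVP//B3LYP-D3(BJ)/def2-SVP in the gas phase.

How far have the two forming bonds come at the transition state? At the transition state the two forming bonds stand, on average, at 35% of their change in bond order; under 40% counts as early and over 60% as late, so it is early; the per cent of the stretch measures something else, the place on the way. Along the path the bonds change in one stage.

Next, the atoms to watch are the same four: C4 and C6 on the carbon side, N5 and N7 on the nitrogen side. We look again at N5-C4 and N7-C6, and the computed path tells us that at 96% of the stretch of the path in which the bonds change, the electronic energy at B3LYP-D3(BJ)/def2-SVP in the gas phase is 10.2 kcal/mol below the complex of the two partners, with N5-C4 at 1.61 Å (bond order 0.88), N7-C6 at 1.50 Å (0.96). The point at 96% of that stretch is not the path's end: its energy stands 9.7 kcal/mol above the minimum at the product end of the path. The calculation gives a reaction energy of -19.9 kcal/mol in electronic energy between the minima at the two ends of the path at B3LYP-D3(BJ)/def2-SVP in the gas phase.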